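Let us put the reactant on the board, `C=C(C)/[C:5](N)=[CH:1]/[OH:7]`, and read it slowly. C1 carries the hydroxyl oxygen O7 and the hydrogen H1. Its neighbour C5 carries the amino group and the isopropenyl group, and the two carbons are drawn with a double bond between them. The product is `[H]/[O+:7]=[C-:1]\[CH:5](N)C(=C)C`. There the former H1 sits on C5, which now has four single bonds, and C1 is drawn with a negative formal charge next to a positive O7. Two bonds to hydrogen are what we have to follow. C1-H1 breaks. C5-H1 forms. C1, C5 and H1 are the reacting atoms, so the transition state is a ring of three atoms.

What would we expect with only the drawings in hand? The forecaster reasoned that a single hydrogen crossing a three-membered arrangement should do so in one motion, so that the path would have one stage. It reasoned that C1-H1 would start to stretch while H1 was still out of bonding range of C5, so that the breaking bond should change before the forming one. The forecaster argued that saturating C5 would cost the conjugation of the double bond with the amino, hydroxyl and isopropenyl groups. The forecaster thought that the product would be helped only by donation from the hydroxyl oxygen into C1. From that it expected a very costly reaction with a barrier standing only slightly above the product, and it expected a late transition state. Its guess for the barrier would be that cost plus a small reverse barrier.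

Now we walk the path. Two conventions come in here. For the energies, what follows is electronic energy at B3LYP-D3(BJ)/def2-SVP in the gas phase wherever nothing else is named, with each barrier counted from the minimum at the reactant end of the path. For the bonds, by bond order is meant the Wiberg bond order in the IAO basis.

We begin near the reactant end and look at where H1 stands between its two carbons: at 8% of the stretch of the path in which the bonds change the electronic energy at B3LYP-D3(BJ)/def2-SVP in the gas phase is 50.3 kcal/mol above the minimum at the reactant end of the path, with C5-H1 at 1.72 Å (bond order 0.07), C1-H1 at 1.15 Å (0.85).

Where does the top lie? The calculation gives a barrier of 72.9 kcal/mol in electronic energy above the minimum at the reactant end of the path at B3LYP-D3(BJ)/def2-SVP in the gas phase. On the same geometries it gives a barrier of 67.6 kcal/mol in electronic energy above the minimum at the reactant end of the path at ωB97M-V/def2-TZVP//B3LYP-D3(BJ)/def2-SVP in the gas phase. On the height, the blind forecast of 62.0 kcal/mol for the barrier in electronic energy above the minimum at the reactant end of the path at B3LYP-D3(BJ)/def2-SVP in the gas phase came out 10.9 kcal/mol too low. In the calculation the transition state comes at 42% of the stretch of the path in which the bonds change. On its position, the blind forecast that the transition state would be late does not hold: judged by how far the bond changes have come, the transition state is central.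

Next we go beyond the top, toward the product end, and ask again how H1 is shared between C1 and C5. The calculation shows that at 76% of the stretch of the path in which the bonds change the electronic energy at B3LYP-D3(BJ)/def2-SVP in the gas phase is 66.1 kcal/mol above the minimum at the reactant end of the path, with C5-H1 at 1.14 Å (bond order 0.79), C1-H1 at 1.79 Å (0.09).

How does the path run as a whole? On its shape, the blind forecast that the path would run in one stage holds: the path runs in one stage.

That leaves the sequence of the two bonds to hydrogen. The calculation finds that C1-H1 is half changed at 37% of the stretch of the path in which the bonds change, and that C5-H1 is half changed at 41% of that stretch. On the sequence, the blind forecast that C1-H1 would change before C5-H1 along the path stays open: the calculation does not settle it.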